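What sits on the reacting atoms of `C[N+:2](C)([O-:7])[CH2:5][CH2:1]C1CCC1>>C[N:2](C)[OH:7].C1CC([CH:1]=[CH2:5])C1`, and which bonds change between them? As drawn, from left to right, this step is a Cope elimination.

N2 carries a formal positive charge and four substituents: two methyl groups, the oxygen O7 and the methylene carbon C5. O7 bears the matching formal negative charge and is bonded to N2 alone, so the reactant is an amine oxide. C5 is joined to N2 and to C1, and it holds two hydrogens. C1 also holds two hydrogens, one of them H1, and its remaining bond goes to a cyclobutyl group, a saturated ring of four carbons. In the step, the H1-O7 bond forms and the H1-C1 bond breaks, as H1 passes from C1 to O7. The C5-N2 bond breaks as well, and C1-C5 rises to a double bond. One product is `C[N:2](C)[OH:7]`, in which N2 and O7 are neutral and O7 bears the former H1. The other is the alkene `C1CC([CH:1]=[CH2:5])C1`, whose C1 bears the cyclobutyl group and whose C5 is a terminal methylene.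

All barriers rest on electronic energies from B3LYP-D3(BJ)/def2-SVP; a solvent model enters by single points alone, on the geometries optimised in the gas phase; a barrier is counted from the reactant at its lowest located minimum. This step's barrier stands at 19.4 kcal/mol in the gas phase and at 22.1 kcal/mol in a conductor-like polarizable continuum model of toluene; the shift with the change of medium is +2.7 kcal/mol. With 73 steps of this class counted, the shifts centre on a median of +2.4 kcal/mol, with eight of ten inside +1.4 kcal/mol to +3.0 kcal/mol; this step is one of the counted; it lies within that span. When a further step of the class is taken up, to get the barrier in the conductor-like model of toluene, add 2.4 kcal/mol to the one in the gas phase; the margin that goes with the estimate is 1.0 kcal/mol (so far does the span reach from its median); the margin tells how well the one medium's barrier can stand in for the other's, nothing on the continuum model's accuracy. This step's barrier by the rule is 19.4 kcal/mol plus 2.4 kcal/mol, which is 21.8 kcal/mol, while the conductor-like model of toluene gives 22.1 kcal/mol, so that 0.3 kcal/mol lies between the two, inside the margin; without the 2.4 kcal/mol of the rule the gap is 2.7 kcal/mol. On the same geometries the more reliable ωB97M-V/def2-TZVP gives this step a gas-phase barrier of 27.5 kcal/mol.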